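`c1ncc(C(=O)N(c2c(ccc(N3CCN(CC3)Cc3ccc(cc3)S(=O)(=O)C)[c:8]2)OC(C)C)C[CH:6]=[CH2:7])nc1`

Two bonds carry this step, C6-C8 and C7-C6, in `c1ncc(C(=O)N(c2c(ccc(N3CCN(CC3)Cc3ccc(cc3)S(=O)(=O)C)[c:8]2)OC(C)C)C[CH:6]=[CH2:7])nc1>>n1c(cncc1)C(=O)N1C[C@@H:6]([CH2:7])[c:8]2c(N3CCN(CC3)Cc3ccc(cc3)S(=O)(C)=O)ccc(OC(C)C)c12`. C6-C8 is the new bond, joining the aryl carbon C8 to the inner allyl carbon C6. C7-C6 drops to a single bond, and the drawing marks no bond as broken. What happens here is a closure of a five-membered ring by an aryl radical at an allyl group.

C8 is a ring carbon that carries no hydrogen. One of its ring neighbours bears a piperazine nitrogen. The other bears the amide nitrogen, which also holds the pyrazine carbonyl group and the methylene carbon of the allyl group. The other ring carbon ortho to that amide nitrogen carries the isopropoxy group. In the reactant, C6 carries one hydrogen and C7 carries two. In the product, C6 is a stereocentre and C7 is a methylene end outside the new ring, drawn with the unpaired electron.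

Two questions of geometry are open. How close do C6 and C8 come at the saddle point, and what length does C7-C6 have there? The calculation places C7-C6 at 1.33 Å in the path's first minimum. The transition state shows C6-C8 measuring 2.32 Å at the transition state and C7-C6 at 1.34 Å at the saddle. The ring-closed structure has a C6-C8 distance of 1.53 Å at the product end and C7-C6 at 1.48 Å at the product end of the path.

How high is the barrier to this closure, and where does the step finish in energy? For the energies, barriers start from the path's first minimum, as gas-phase free energy (low modes after Grimme, at 298 K and 1 atm). The origin of the energies and geometries is a neural network potential named OrbMol v2. The closure has a barrier of 2.3 kcal/mol. For the step as a whole, the calculation gives a reaction energy of -32.9 kcal/mol from start to end of the path. The barrier rests on a single starting conformer. The potential imitates ωB97M-V/def2-TZVPD.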